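I write the step down and look at it: `COC(OC)[C@@H:8]1[CH:2]=[CH:9][O:3]1>>COC(OC)/[CH:8]=[CH:2]\[CH:9]=[O:3]`. One bond has to break, O3-C8. That is the ring bond between the oxygen and the carbon that carries the dimethoxymethyl group. The step needs no new connection between atoms: every pair bonded in the product is already bonded in the ring. Two bonds have to be made double. O3-C9 rises to a double bond. C2-C8 rises to a double bond. That leaves C9-C2, which drops to a single bond.

As drawn, from left to right, this step is a four-electron ring opening of a 2H-oxete.

I read both ends again. On the left, the ring has four atoms: C8, C2, C9 and O3. On the right, I have an open chain running from C8 through C2 and C9 to O3, and that oxygen now ends an aldehyde. The C2-C8 double bond is drawn cis. The two methoxy groups stay on their own carbon, attached to C8, and none of their bonds is on my list of changes.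

Now the saddle point between these two ends. I have one set of geometries: the saddle point and the minima on both sides were optimised at B3LYP-D3(BJ)/def2-SVP. Every other level here is a single point on those geometries. The level is B3LYP-D3(BJ)/def2-SVP in the gas phase and the energies are given in electronic energy, unless something else is named; a barrier is counted from the reactant at its lowest located minimum. How high is the barrier? How far does the number differ from level to level? Which way does each change of level push it? I take one functional after another, and within each, one basis set after another.

I begin with the basis set: in electronic energy in the gas phase, the change from B3LYP-D3(BJ)/def2-SVP to B3LYP-D3(BJ)/def2-TZVP//B3LYP-D3(BJ)/def2-SVP lowers the barrier, counted from the reactant at its lowest located minimum, by 1.3 kcal/mol. Next I change the functional and keep the basis set: in electronic energy in the gas phase, the change from B3LYP-D3(BJ)/def2-SVP to PBE0-D3(BJ)/def2-SVP//B3LYP-D3(BJ)/def2-SVP raises the barrier, counted from the reactant at its lowest located minimum, by 3.8 kcal/mol. Then I change both: in electronic energy in the gas phase, the change from B3LYP-D3(BJ)/def2-SVP to PBE0-D3(BJ)/def2-TZVP//B3LYP-D3(BJ)/def2-SVP raises the barrier, counted from the reactant at its lowest located minimum, by 3.1 kcal/mol.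

Now the barriers themselves, in the same order, with the geometry's own level at the head. The computed row starts with a barrier in electronic energy above the reactant at its lowest located minimum at B3LYP-D3(BJ)/def2-SVP in the gas phase that comes to 29.7 kcal/mol. Then I write down a barrier in electronic energy above the reactant at its lowest located minimum at B3LYP-D3(BJ)/def2-TZVP//B3LYP-D3(BJ)/def2-SVP in the gas phase that comes to 28.4 kcal/mol. Next stands a barrier in electronic energy above the reactant at its lowest located minimum at PBE0-D3(BJ)/def2-SVP//B3LYP-D3(BJ)/def2-SVP in the gas phase that comes to 33.5 kcal/mol. The row ends with a barrier in electronic energy above the reactant at its lowest located minimum at PBE0-D3(BJ)/def2-TZVP//B3LYP-D3(BJ)/def2-SVP in the gas phase that comes to 32.7 kcal/mol.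

One thing remains open: the ring against the open chain. What does the whole step come to, from one side to the other? For the two sides, the calculation gives a -26.3 kcal/mol reaction energy in electronic energy between the separate, relaxed molecules of the two sides at B3LYP-D3(BJ)/def2-SVP in the gas phase. Then comes a -28.0 kcal/mol reaction energy in electronic energy between the separate, relaxed molecules of the two sides at B3LYP-D3(BJ)/def2-TZVP//B3LYP-D3(BJ)/def2-SVP in the gas phase. I add a -21.5 kcal/mol reaction energy in electronic energy between the separate, relaxed molecules of the two sides at PBE0-D3(BJ)/def2-SVP//B3LYP-D3(BJ)/def2-SVP in the gas phase. The final entry is a -22.1 kcal/mol reaction energy in electronic energy between the separate, relaxed molecules of the two sides at PBE0-D3(BJ)/def2-TZVP//B3LYP-D3(BJ)/def2-SVP in the gas phase.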